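The case under discussion is drawn as `Fc1cccc([N:5]=[N+:7]=[N-:2])c1.CC(=O)[C:1]#[CH:8]>>CC(=O)[c:1]1[n:5](-c2cccc(F)c2)[n:7][n:2][cH:8]1`. On the azide side, the chain runs N5, N7, N2. N5 carries an aryl ring with a fluorine atom meta to the carbon that holds N5, N7 bears the formal positive charge, and N2 is the bare terminus with the formal negative charge. On the alkyne side, C1 carries the acetyl group and C8 carries hydrogen. The two ends of each partner therefore differ, and the drawing pairs them in one particular way: N5, with its aryl ring, meets C1, with its acetyl group, and the bare N2 meets C8. Two bonds form, N5-C1 and N2-C8. Every atom of both molecules reappears in the product, which holds a five-membered ring of three nitrogen and two carbon atoms.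

As drawn, from left to right, this step is a 1,3-dipolar cycloaddition of an azide to an alkyne.

How high is the barrier to this step? From which point on the path is it counted, and what happens to the number when that point moves? What happens to it when the geometries stay and the method that evaluates them changes? In a discussion of one saddle point, the word barrier needs these qualifiers.

To fix the terms, here the level is ωB97M-V/def2-TZVP//B3LYP-D3(BJ)/def2-SVP in the gas phase, energies are told in electronic energy and a barrier is measured from the separated molecules, save where something else is named. For this azide and this alkyne, the calculation finds a barrier that comes to 16.9 kcal/mol above the separated molecules, in electronic energy at ωB97M-V/def2-TZVP//B3LYP-D3(BJ)/def2-SVP in the gas phase.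

The separated molecules are one possible zero. The two partners also form a complex at the reactant end of the path, and that minimum is a starting point of its own. Counted from there, the same saddle point has a barrier that comes to 22.6 kcal/mol above the complex of the two partners, in electronic energy at ωB97M-V/def2-TZVP//B3LYP-D3(BJ)/def2-SVP in the gas phase. How far apart do the two zeros lie at the level used for the geometries? Counted from the complex of the two partners the barrier in electronic energy at B3LYP-D3(BJ)/def2-SVP in the gas phase is 7.2 kcal/mol higher than counted from the separated molecules. One caution: in a basis of this size each partner borrows the other's basis functions once the two are close, which lowers the complex and the transition state by a few kcal/mol against the separated molecules (basis-set superposition).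

The next question concerns the method. Suppose the saddle point and the minima on both sides are held fixed, and only the evaluation of their energies is exchanged: what number comes out each time?

Side by side, the barrier in electronic energy above the separated molecules in the gas phase, always with the saddle point and the minima on both sides as optimised at B3LYP-D3(BJ)/def2-SVP, comes to 10.6 kcal/mol at B3LYP-D3(BJ)/def2-SVP, 16.6 kcal/mol at B3LYP/6-31G(d), 14.9 kcal/mol at M06-2X/6-31G(d), 15.0 kcal/mol at ωB97X-D/def2-SVP and 16.9 kcal/mol at ωB97M-V/def2-TZVP. Each of these entries can also be set against the level on which the geometries were optimised. In the first comparison, in electronic energy in the gas phase, the change from B3LYP-D3(BJ)/def2-SVP to B3LYP/6-31G(d)//B3LYP-D3(BJ)/def2-SVP raises the barrier, counted from the separated molecules, by 6.0 kcal/mol. In the second, in electronic energy in the gas phase, the change from B3LYP-D3(BJ)/def2-SVP to M06-2X/6-31G(d)//B3LYP-D3(BJ)/def2-SVP raises the barrier, counted from the separated molecules, by 4.3 kcal/mol. In the third, in electronic energy in the gas phase, the change from B3LYP-D3(BJ)/def2-SVP to ωB97X-D/def2-SVP//B3LYP-D3(BJ)/def2-SVP raises the barrier, counted from the separated molecules, by 4.4 kcal/mol.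

These figures describe one saddle point on one set of geometries, and they carry no ranking of the levels.

Where does the step lead? Beyond the saddle point lies the ring `CC(=O)c1cnnn1-c1cccc(F)c1`. The step has a reaction energy that comes to -63.3 kcal/mol between the minima at the two ends of the path, in electronic energy at B3LYP-D3(BJ)/def2-SVP in the gas phase. It also has a reaction energy that comes to -65.2 kcal/mol between the minima at the two ends of the path, in electronic energy at ωB97M-V/def2-TZVP//B3LYP-D3(BJ)/def2-SVP in the gas phase.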